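What can be trusted before any energy is what the drawing shows. In `C[c:1]1[n:3][n:11][cH:2][n:10][n:5]1`, a six-membered ring of four nitrogens and two carbons, C1 carries the methyl group and stands between N3 and N5. C2 carries a hydrogen and stands between N10 and N11. In `[CH2:7]=[CH:4]CCC` the double bond joins C4 and C7: C4 carries the propyl chain, and C7 is a methylene end. Which atoms have to meet? The product `CCC[C@H:4]1[CH2:7][C@:1]2(C)[N:5]=[N:10][C@H:2]1[N:11]=[N:3]2` settles that much. C1-C7 forms and C2-C4 forms, so the carbon with the methyl group meets the methylene end, and the carbon with the hydrogen meets the carbon with the propyl chain. C7-C4 drops to a single bond. N5-N10 rises to a double bond, and N3-N11 does too.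

The step drawn here, read from left to right, is a Diels-Alder reaction of an azine with an alkene.

Where does the saddle point come from? It and the minima on both sides were optimised at B3LYP-D3(BJ)/def2-SVP, and every other level here is a single point on those geometries. A sceptic then has two things to ask. How high is the barrier? And how far does that number depend on the level chosen, with the geometries left untouched? Unless something else is named, an energy here is an electronic energy at B3LYP-D3(BJ)/def2-SVP in the gas phase, and a barrier is counted from the separated molecules.

The shifts come first, each counted from the level of the geometry. Start with the level that carries a different basis set: going from B3LYP-D3(BJ)/def2-SVP to B3LYP/6-31G(d)//B3LYP-D3(BJ)/def2-SVP, in electronic energy in the gas phase, raises the barrier, counted from the separated molecules, by 8.2 kcal/mol (this shift includes the effect of dropping the dispersion correction). Does a second functional on the original basis set leave the number untouched? Going from B3LYP-D3(BJ)/def2-SVP to PBE0-D3(BJ)/def2-SVP//B3LYP-D3(BJ)/def2-SVP, in electronic energy in the gas phase, lowers the barrier, counted from the separated molecules, by 3.4 kcal/mol. And a third functional on that basis set? Going from B3LYP-D3(BJ)/def2-SVP to ωB97X-D/def2-SVP//B3LYP-D3(BJ)/def2-SVP, in electronic energy in the gas phase, raises the barrier, counted from the separated molecules, by 3.0 kcal/mol.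

Shifts are differences, and a reader also has to know the barriers themselves. The calculation starts from a barrier in electronic energy above the separated molecules at B3LYP-D3(BJ)/def2-SVP in the gas phase that comes to 8.8 kcal/mol. Next stands a barrier in electronic energy above the separated molecules at B3LYP/6-31G(d)//B3LYP-D3(BJ)/def2-SVP in the gas phase that comes to 17.0 kcal/mol. The second functional brings a barrier in electronic energy above the separated molecules at PBE0-D3(BJ)/def2-SVP//B3LYP-D3(BJ)/def2-SVP in the gas phase that comes to 5.4 kcal/mol. What happens when that functional keeps its name and the basis set is exchanged? The answer is a barrier in electronic energy above the separated molecules at PBE0-D3(BJ)/def2-TZVP//B3LYP-D3(BJ)/def2-SVP in the gas phase that comes to 7.8 kcal/mol. The third functional brings a barrier in electronic energy above the separated molecules at ωB97X-D/def2-SVP//B3LYP-D3(BJ)/def2-SVP in the gas phase that comes to 11.8 kcal/mol.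

What remains open is the energy between the two sides of the step, and the same question applies to it: what does each level say? In the same order, the series opens with a reaction energy of -23.5 kcal/mol in electronic energy between the separate, relaxed molecules of the two sides at B3LYP-D3(BJ)/def2-SVP in the gas phase. Next stands a reaction energy of -16.5 kcal/mol in electronic energy between the separate, relaxed molecules of the two sides at B3LYP/6-31G(d)//B3LYP-D3(BJ)/def2-SVP in the gas phase. Then come a reaction energy of -33.0 kcal/mol in electronic energy between the separate, relaxed molecules of the two sides at PBE0-D3(BJ)/def2-SVP//B3LYP-D3(BJ)/def2-SVP in the gas phase and a reaction energy of -29.4 kcal/mol in electronic energy between the separate, relaxed molecules of the two sides at PBE0-D3(BJ)/def2-TZVP//B3LYP-D3(BJ)/def2-SVP in the gas phase. The series closes with a reaction energy of -28.8 kcal/mol in electronic energy between the separate, relaxed molecules of the two sides at ωB97X-D/def2-SVP//B3LYP-D3(BJ)/def2-SVP in the gas phase.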